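Student: How far is the reaction energy of this step corrected, and what do its structures tell me beforehand?

Tutor: Start with the groups at the reacting atoms, in the reaction as drawn: `[CH:6]#[N+:8][S-:4].COC(=O)[C:1]#[C:9]C(F)(F)F>>COC(=O)[c:1]1[s:4][n:8][cH:6][c:9]1C(F)(F)F`. As drawn, from left to right, this step is a 1,3-dipolar cycloaddition of a nitrile sulfide to an alkyne. The left side holds two molecules. The nitrile sulfide `[CH:6]#[N+:8][S-:4]` is an open chain of three heavy atoms. At one end of it, C6 carries a single hydrogen and no other group. At the other end, S4 carries the formal negative charge, and N8 between them carries the formal positive charge. The alkyne `COC(=O)[C:1]#[C:9]C(F)(F)F` has a triple bond between C1 and C9, and neither of these carbons bears a hydrogen. The methyl ester group sits on C1, and the trifluoromethyl group sits on C9. The right side holds one molecule, `COC(=O)[c:1]1[s:4][n:8][cH:6][c:9]1C(F)(F)F`, a five-membered ring with sulfur and nitrogen as neighbours and no formal charge on any atom. Two new bonds appear on this side. C6-C9 forms between the hydrogen-bearing carbon of the nitrile sulfide and the carbon with the trifluoromethyl group. S4-C1 forms between the sulfur and the carbon with the ester group. The triple bond of the nitrile sulfide and the triple bond of the alkyne are gone; the atoms of each stay joined as neighbours in the ring.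

Each reaction energy is the difference between the separate, relaxed molecules of the two sides: what the product side has, less what the reactant side has; geometries, harmonic frequencies and energies are all computed at B3LYP-D3(BJ)/def2-SVP in the gas phase; in this class two molecules become one. This step's reaction energy: -92.4 kcal/mol in electronic energy, -87.5 kcal/mol with zero-point energy; the correction is +4.9 kcal/mol. Every vibration keeps some energy even at absolute zero, its zero-point energy; one molecule made from two has more vibrations than the two had together. Taking every class together, over 22,029 computed steps in which two molecules become one, none larger than 28 non-hydrogen atoms, the middle one of the corrections is +4.5 kcal/mol; four in five stay between +3.4 kcal/mol and +5.6 kcal/mol; so a step of no known class is estimated by its electronic reaction energy plus 4.5 kcal/mol, with 1.1 kcal/mol as the margin. That margin comes from the classes counted, most of them cycloadditions, and holds less often outside them. Counting this class alone, 396 steps give a median correction of +4.1 kcal/mol, four in five between +3.6 kcal/mol and +4.8 kcal/mol; this step's own correction lies over that range. For a further step of the class: add 4.1 kcal/mol to its electronic reaction energy to obtain the one with zero-point energy; margin 0.7 kcal/mol (how far that range reaches from its median); what the margin covers is the correction's spread, not the error of a reaction energy. Here the rule by the count of molecules yields -87.9 kcal/mol and the calculation -87.5 kcal/mol: a gap of 0.4 kcal/mol, inside that rule's margin of 1.1 kcal/mol. The class's rule on this step: -92.4 kcal/mol plus 4.1 kcal/mol gives -88.3 kcal/mol, 0.8 kcal/mol from the computed -87.5 kcal/mol, outside the class's margin of 0.7 kcal/mol; on this step the rule by the count of molecules is the closer of the two.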